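The discussion starts from the atoms that react and the groups they carry. In `Fc1ccccc1[C:4]#[N+:6][S-:7]`, C4 bears a benzene ring with a fluorine atom on the ring carbon next to the point of attachment. C4 is triply bonded to N6, which carries the formal positive charge, and N6 is joined to S7, which carries the formal negative charge. In `c1coc([CH:5]=[CH2:2])n1`, the alkene has two different ends: C5 bears one hydrogen and an oxazole ring, attached through the ring carbon that lies between the ring nitrogen and the ring oxygen, whereas C2 is a methylene end with two hydrogens.

The reaction as drawn is `Fc1ccccc1[C:4]#[N+:6][S-:7].c1coc([CH:5]=[CH2:2])n1>>Fc1ccccc1[C:4]1=[N:6][S:7][CH2:2][C@H:5]1c1ncco1`. As drawn, from left to right, this step is a 1,3-dipolar cycloaddition of a nitrile sulfide to an alkene.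

The drawing fixes which atoms become bonded. C4-C5 forms, joining the carbon that bears the aryl group to the carbon that bears the oxazole ring. S7-C2 forms at the methylene end. C5-C2 drops to a single bond. C4-N6, a triple bond as drawn in the reactant, is a double bond in the product. The product holds a new five-membered ring, its formal charges are gone, and the carbon bearing the oxazole ring is drawn as a stereocentre.

The drawing leaves several matters open. Where does the transition state lie along the stretch in which the bonds change, and how high is it? Do the two new bonds change together or one after the other?

For the path, bond orders are Wiberg bond orders in the IAO basis and charges are IAO charges. Throughout, unless something else is named, an energy here is an electronic energy at B3LYP-D3(BJ)/def2-SVP in the gas phase, and a barrier is counted from the complex of the two partners.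

The things to watch are the two gaps between the atoms that become bonded, C4 to C5 and S7 to C2. In the calculation, at 4% of the stretch of the path in which the bonds change the electronic energy at B3LYP-D3(BJ)/def2-SVP in the gas phase is 4.8 kcal/mol above the complex of the two partners, with C4-C5 at 2.75 Å (bond order 0.04), S7-C2 at 2.90 Å (0.09).

Attention then moves to the saddle point. The transition state comes at 43% of the stretch of the path in which the bonds change. Judged by how far the bond changes have come, the transition state is early. The calculation gives an 11.6 kcal/mol barrier in electronic energy above the complex of the two partners at B3LYP-D3(BJ)/def2-SVP in the gas phase. Beside it stands a 12.9 kcal/mol barrier in electronic energy above the complex of the two partners at ωB97M-V/def2-TZVP//B3LYP-D3(BJ)/def2-SVP in the gas phase.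

The remaining question concerns the two new bonds. For the first of the pair, C4-C5 reaches half of its change at 58% of the stretch of the path in which the bonds change, and for the second, S7-C2 reaches half of its change at 52% of that stretch. Along the path the bonds change in one stage.

The same two distances are worth reading once more, in the part of the path beyond the transition state. On the computed path, at 98% of the stretch of the path in which the bonds change the electronic energy at B3LYP-D3(BJ)/def2-SVP in the gas phase is 21.8 kcal/mol below the complex of the two partners, with C4-C5 at 1.61 Å (bond order 0.90), S7-C2 at 2.02 Å (0.91).

At 98% of that stretch the path is not yet at its end: the energy there lies 9.3 kcal/mol above the minimum at the product end of the path. The step comes out with a -31.1 kcal/mol reaction energy in electronic energy between the minima at the two ends of the path at B3LYP-D3(BJ)/def2-SVP in the gas phase. This step's reaction energy is better taken from ωB97M-V/def2-TZVP, which on the same geometries gives -42.0 kcal/mol.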